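Start with the bonds in `Cl[C:8](=[CH2:5])[CH:9]=[O:4].C1C[CH:7]=[CH:2]O1>>Cl[C:8]1=[CH:9][O:4][C@@H:7]2CCO[C@@H:2]2[CH2:5]1`: C5-C2 and O4-C7 have to be made, and no bond has to break outright. As drawn, from left to right, this step is a hetero-Diels-Alder reaction of a heterodiene with an alkene. What does each molecule bring? The heterodiene `[CH2:5]=[C:8](Cl)[CH:9]=[O:4]` is a small aldehyde with a chlorine on the carbon next to the carbonyl group. Read its chain of four atoms from end to end: C5, C8, C9, O4. C5 is a terminal methylene carbon with two hydrogens, double-bonded to C8. C8 bears the chlorine and is singly bonded to C9. C9 is the aldehyde carbon, with one hydrogen and a double bond to O4. The alkene `[CH:7]1=[CH:2]OCC1` is a dihydrofuran, a five-membered ring with one oxygen atom, and its double bond is C2-C7. C2 carries one hydrogen and is bonded to the ring oxygen; C7 carries one hydrogen and is bonded to a ring methylene carbon. Which end meets which? C5 bonds to C2, and O4 bonds to C7. And the bonds already there? C5-C8 drops to a single bond, C9-O4 drops to a single bond, C2-C7 drops to a single bond, and C8-C9 rises to a double bond. What do you get? The product `Cl[C:8]1=[CH:9][O:4][C@@H:7]2CCO[C@@H:2]2[CH2:5]1` holds a new six-membered ring of C5, C8, C9, O4, C7 and C2, which shares C2-C7 with the five-membered ring. C8 still bears the chlorine, C2 now bears C5 beside the ring oxygen, and C7 now bears O4. Barriers from the separated molecules, in electronic energy, in the gas phase, on geometries optimised at B3LYP-D3(BJ)/def2-SVP. From B3LYP-D3(BJ)/def2-SVP to B3LYP-D3(BJ)/def2-TZVP this step's barrier goes from 17.0 kcal/mol to 20.3 kcal/mol: by +3.3 kcal/mol. That move has a median of +3.8 kcal/mol in its class (153 steps computed alike) and runs from +3.0 kcal/mol to +4.5 kcal/mol in eight of ten: this step lies inside that span. The barrier at B3LYP-D3(BJ)/def2-SVP with the class's median added came within 0.8 kcal/mol of the barrier at B3LYP-D3(BJ)/def2-TZVP in eight of ten or more of these steps: allow for as much on a next step of the class. For this step too the sum came within the allowance: 20.8 kcal/mol, 0.5 kcal/mol from its barrier at B3LYP-D3(BJ)/def2-TZVP; without the median added the miss is 3.3 kcal/mol; this step is itself among the 153 steps counted.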